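Which bonds change in the step `CC(=O)[N-:8]/[N+:3](C)=[N:6]/C.COC[CH:9]=[CH2:2]>>COC[C@H:9]1[N:6](C)[N:3](C)[N:8](C(C)=O)[CH2:2]1`, and where does this step stand in its class?

Two bonds have to be made, N6-C9 and N8-C2, and no bond breaks outright: N6-N3 drops to a single bond, and C9-C2 drops to a single bond.

The step drawn here, read from left to right, is a 1,3-dipolar cycloaddition of an azimine to an alkene.

The azimine is an open chain of three nitrogens, neutral overall. N8, at one end, carries the formal negative charge and an acetyl group. N3, in the middle, carries the formal positive charge and a methyl group. N6, at the other end, is doubly bonded to N3 and carries a second methyl group. The alkene is allyl methyl ether: C2 is its methylene end, and C9 bears one hydrogen and the methoxymethyl group. The product side holds one molecule, a saturated five-membered ring of three nitrogens in a row and two carbons, and neither formal charge remains in it. C9 is a stereocentre of the product, drawn as a single configuration, and C2 is a ring methylene.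

All energies are electronic energies in the gas phase; one set of geometries, optimised at B3LYP-D3(BJ)/def2-SVP, serves both levels; by reaction energy is meant the difference between the separate, relaxed molecules of the two sides. This step's reaction energy reads -47.5 kcal/mol at B3LYP-D3(BJ)/def2-SVP and -49.3 kcal/mol at ωB97M-V/def2-TZVP; the shift is -1.8 kcal/mol. In this class, with 232 steps counted, the shift has a median of -1.5 kcal/mol, eight of ten from -2.9 kcal/mol to -0.2 kcal/mol; this step, one of those counted, lies inside that span. For a further step of this class, take 1.5 kcal/mol off its reaction energy at B3LYP-D3(BJ)/def2-SVP to estimate the one at ωB97M-V/def2-TZVP, allowing 1.4 kcal/mol, as far as that span reaches from the median; the margin tells how well the one level can stand in for the other in this class, not how accurate either is. Worked on this step, -47.5 kcal/mol less 1.5 kcal/mol makes -49.0 kcal/mol; the value computed at ωB97M-V/def2-TZVP is -49.3 kcal/mol, 0.3 kcal/mol away, inside the margin.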